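Start with what sits on the reacting atoms. In `N#CC[C:10](=[O:8])[CH:3]=[C:4]=[O:1]` the ketone carbon C10 carries a cyanomethyl group and is joined through C3 to the ketene carbon C4. In `FC(F)(F)[CH:6]=[O:2]` the aldehyde carbon C6 carries a trifluoromethyl group. The product `N#CC[C:10]1=[CH:3][C:4](=[O:1])[O:2][C@@H:6](C(F)(F)F)[O:8]1` is a six-membered ring. To get there, O8-C6 forms and C4-O2 forms. C10-C3 rises to a double bond, while O8-C10, C3-C4 and C6-O2 each drop to a single bond.

How high should the climb be? The forecaster reasoned that the ketene carbon is electrophilic by nature and could be approached in the ketene plane. It reasoned that ring closure would need no twisting of the reacting chain. The forecaster thought the trifluoromethyl group would make the aldehyde carbon strongly electrophilic, so that the bond from the ketone oxygen should form easily. The aldehyde oxygen was thought to be a weak nucleophile that would only need to complete an already polarised contact. The cyanomethyl group was expected to be a spectator. From all this a low barrier was expected.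

For the reaction energy, the forecaster argued that two pi bonds would be traded for two carbon-oxygen sigma bonds plus an enol ether conjugated with an ester. It reasoned that a ketene should be a high-energy starting point, and that lost conjugation of the acyl ketene would count against the product. A clearly downhill step was expected.

Now a convention is needed: the level is ωB97M-V/def2-TZVP//B3LYP-D3(BJ)/def2-SVP in the gas phase and the energies are given in electronic energy, unless something else is named; a barrier is counted from the separated molecules. For the bare saddle point the calculation finds a barrier in electronic energy above the separated molecules at ωB97M-V/def2-TZVP//B3LYP-D3(BJ)/def2-SVP in the gas phase that comes to 2.1 kcal/mol. On that height, the blind forecast of 11.0 kcal/mol for the barrier in electronic energy above the separated molecules at ωB97M-V/def2-TZVP//B3LYP-D3(BJ)/def2-SVP in the gas phase came out 8.9 kcal/mol too high. The blind forecast of -21.0 kcal/mol for the reaction energy in electronic energy between the separate, relaxed molecules of the two sides at ωB97M-V/def2-TZVP//B3LYP-D3(BJ)/def2-SVP in the gas phase came out 9.5 kcal/mol too high.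

The same saddle point can be quoted in other kinds of energy. As a start, going from electronic energy to electronic energy with zero-point energy at B3LYP-D3(BJ)/def2-SVP in the gas phase raises the barrier, counted from the separated molecules, by 1.9 kcal/mol. Next, going from electronic energy to enthalpy at B3LYP-D3(BJ)/def2-SVP in the gas phase raises the barrier, counted from the separated molecules, by 1.1 kcal/mol. The free energy is another matter: the result is a barrier in free energy (harmonic, 1 atm) above the separated molecules at ωB97M-V/def2-TZVP//B3LYP-D3(BJ)/def2-SVP in the gas phase that comes to 18.0 kcal/mol. With the low modes treated differently, the computed value is a barrier in free energy (low modes after Grimme, 1 atm) above the separated molecules at ωB97M-V/def2-TZVP//B3LYP-D3(BJ)/def2-SVP in the gas phase that comes to 18.4 kcal/mol.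

The standard state of a free energy for dissolved species is a fixed concentration of each one, in place of a fixed gas pressure. On that footing the same saddle point has a barrier in free energy (low modes after Grimme, 1 M) above the separated molecules at ωB97M-V/def2-TZVP//B3LYP-D3(BJ)/def2-SVP in the gas phase that comes to 16.5 kcal/mol.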